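The forecaster could see the structures and the bonds that change, and it could see no number of the calculation. The reaction as drawn is `O=S(=O)(c1ccccc1)[C:1]([CH:8]=[CH2:7])=[CH2:6].N#C[C:2]#[CH:9]>>N#C[C:2]1=[CH:9][CH2:6][C:1](S(=O)(=O)c2ccccc2)=[CH:8][CH2:7]1`.

As drawn, from left to right, this step is a Diels-Alder reaction with an alkyne as the dienophile.

Partner A is `[CH2:7]=[CH:8][C:1](=[CH2:6])S(=O)(=O)c1ccccc1`, which bears C1, C6, C7 and C8, and partner B is `[CH:9]#[C:2]C#N`, which bears C2 and C9. Partner A carries a sulfonyl group on C1, and partner B carries a cyano group on C2. Two bonds form, C7-C2 and C6-C9, and a ring of six carbons closes. C8-C1 rises to a double bond, while C7-C8 and C1-C6 each drop to a single bond. C2-C9 drops to a double bond.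

What barrier did the structures seem to promise? The forecaster judged that both partners were electron-poor. It reasoned that such a pairing would be a poor match and would push the barrier up. It expected the small, strongly activated alkyne to hold the barrier back.

What about the two new bonds? The forecaster reasoned that the cyano group would make C9 the more electrophilic end of the alkyne. It thought that the sulfonyl group would single out C6 on the diene. The forecaster expected C6-C9 to be the shorter forming bond and C7-C2 the longer one.

And the look of the transition state? A large release of heat should move it toward the reactants, and the unequal bonds should keep it from going very far that way. The forecaster concluded that the transition state would be central.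

Now the energies of the step. Unless something else is named, barriers are counted from the separated molecules and given in enthalpy, in the gas phase, at PBE0-D3(BJ)/def2-SVP//B3LYP-D3(BJ)/def2-SVP. Across the whole step the calculation gives a -79.3 kcal/mol reaction energy at PBE0-D3(BJ)/def2-SVP//B3LYP-D3(BJ)/def2-SVP in the gas phase, in enthalpy, between the separate, relaxed molecules of the two sides. For the climb, one set of structures, the saddle point and the minima on both sides as optimised at B3LYP-D3(BJ)/def2-SVP, gives a barrier in enthalpy above the separated molecules in the gas phase of 10.5 kcal/mol at B3LYP-D3(BJ)/def2-SVP, 16.3 kcal/mol at M06-2X/def2-TZVP, 15.5 kcal/mol at ωB97X-D/6-311+G(d,p), 16.5 kcal/mol at ωB97X-D/def2-TZVP and 8.8 kcal/mol at PBE0-D3(BJ)/def2-SVP. The blind forecast of 18.0 kcal/mol for the barrier in enthalpy above the separated molecules at PBE0-D3(BJ)/def2-SVP//B3LYP-D3(BJ)/def2-SVP in the gas phase proved 9.2 kcal/mol too high.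

Where do the forming bonds stand at the saddle point? The optimised structure has a C6-C9 distance of 2.10 Å at the transition state. The forecast of 2.15 Å for C6-C9 proved 0.05 Å too long, which counts as a hit. The second forming bond comes out with a C7-C2 distance of 2.57 Å. The forecast of 2.35 Å for C7-C2 proved 0.22 Å too short.

Which orbital pair lies closer, and where does charge go? The gap from the HOMO of partner B to the LUMO of partner A at B3LYP-D3(BJ)/def2-SVP, 6.8 eV, is larger than the gap from the HOMO of partner A to the LUMO of partner B at B3LYP-D3(BJ)/def2-SVP, 5.5 eV. Charges are IAO charges and bond orders are Wiberg bond orders in the IAO basis, at B3LYP-D3(BJ)/def2-SVP. On that footing, partner A has given up 0.11 e of charge at the transition state, and partner B has taken up 0.11 e of charge at the transition state.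

How far have the bonds come at the saddle point? The two new contacts carry a C6-C9 bond order of 0.39 at the transition state and a C7-C2 bond order of 0.19. The four carbons of the diene show a C8-C1 bond order of 1.28, a C7-C8 bond order of 1.65 and a C1-C6 bond order of 1.49. The alkyne carbons show a C2-C9 bond order of 2.38. C6-C9 has covered 37% of the way to its product bond order, and C7-C2 has covered 19% of the way to its product bond order. The two forming bonds have made 28% of their change in bond order on average. The blind forecast that the transition state would be central does not hold: the transition state is early. For steps of this kind the more reliable ωB97M-V/def2-TZVP puts the reaction energy about 10 kcal/mol higher than PBE0-D3(BJ)/def2-SVP does, which would make it about -69 kcal/mol in enthalpy for this step.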